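We start with the two bonds that have to be made, and we read them off the drawing: `O=[C:8]=[C:2](F)F.CCCC[C:5]#[CH:6]>>CCCC[C:5]1=[CH:6][C:2](F)(F)[C:8]1=O`. C2-C6 forms, joining the carbon that bears the two fluorines to the terminal alkyne carbon, the one with the hydrogen. C8-C5 forms, joining the carbonyl carbon to the alkyne carbon that carries the butyl chain. In the same step C2-C8 drops to a single bond and C5-C6 drops to a double bond. The product has a four-membered ring of C2, C8, C5 and C6, with the carbonyl group on C8 and the butyl chain on C5.

The step drawn here, read from left to right, is a [2+2] cycloaddition of a ketene with an alkyne to a cyclobutenone.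

We have the saddle point and the minima on both sides from optimisations at B3LYP-D3(BJ)/def2-SVP, and every other level we discuss is a single point on those geometries. How high is this saddle point, then, and how far does the number differ from one level to the next? And what reaction energy goes with each level?

Unless the sentence names something else, read every energy as electronic energy at B3LYP-D3(BJ)/def2-SVP in the gas phase and every barrier as measured from the separated molecules. At the level of the geometries themselves we write down a barrier of 4.0 kcal/mol in electronic energy above the separated molecules at B3LYP-D3(BJ)/def2-SVP in the gas phase. Beside it on the board goes a reaction energy of -73.8 kcal/mol in electronic energy between the separate, relaxed molecules of the two sides at B3LYP-D3(BJ)/def2-SVP in the gas phase.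

Now we keep the basis set and take another functional. For the whole step we write a reaction energy of -83.1 kcal/mol in electronic energy between the separate, relaxed molecules of the two sides at PBE0-D3(BJ)/def2-SVP//B3LYP-D3(BJ)/def2-SVP in the gas phase. With B3LYP-D3(BJ)/def2-SVP as the reference, PBE0-D3(BJ)/def2-SVP//B3LYP-D3(BJ)/def2-SVP gives a barrier, counted from the separated molecules, that is 2.3 kcal/mol lower, in electronic energy in the gas phase. On the board this is a barrier of 1.7 kcal/mol in electronic energy above the separated molecules at PBE0-D3(BJ)/def2-SVP//B3LYP-D3(BJ)/def2-SVP in the gas phase. The complex of the two partners offers a second zero, and from it the calculation has a barrier of 5.4 kcal/mol in electronic energy above the complex of the two partners at PBE0-D3(BJ)/def2-SVP//B3LYP-D3(BJ)/def2-SVP in the gas phase. One caution: in a basis of this size each partner borrows the other's basis functions once the two are close, which lowers the complex and the transition state by a few kcal/mol against the separated molecules (basis-set superposition).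

Next we keep this functional and turn to another basis set. For the whole step we now write a reaction energy of -78.5 kcal/mol in electronic energy between the separate, relaxed molecules of the two sides at PBE0-D3(BJ)/def2-TZVP//B3LYP-D3(BJ)/def2-SVP in the gas phase. With B3LYP-D3(BJ)/def2-SVP as the reference, PBE0-D3(BJ)/def2-TZVP//B3LYP-D3(BJ)/def2-SVP gives a barrier, counted from the separated molecules, that is 1.3 kcal/mol lower, in electronic energy in the gas phase. The board then carries a barrier of 2.7 kcal/mol in electronic energy above the separated molecules at PBE0-D3(BJ)/def2-TZVP//B3LYP-D3(BJ)/def2-SVP in the gas phase.

Now we take a new functional with this basis set. The saddle point here comes out with a barrier of 8.1 kcal/mol in electronic energy above the separated molecules at ωB97M-V/def2-TZVP//B3LYP-D3(BJ)/def2-SVP in the gas phase. The whole step stands at a reaction energy of -73.6 kcal/mol in electronic energy between the separate, relaxed molecules of the two sides at ωB97M-V/def2-TZVP//B3LYP-D3(BJ)/def2-SVP in the gas phase. With B3LYP-D3(BJ)/def2-SVP as the reference, ωB97M-V/def2-TZVP//B3LYP-D3(BJ)/def2-SVP gives a barrier, counted from the separated molecules, that is 4.1 kcal/mol higher, in electronic energy in the gas phase.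

One level remains, with its own functional and its own basis set. Here the saddle point comes out with a barrier of 7.6 kcal/mol in electronic energy above the separated molecules at ωB97X-D/6-311+G(d,p)//B3LYP-D3(BJ)/def2-SVP in the gas phase. The whole step stands at a reaction energy of -75.7 kcal/mol in electronic energy between the separate, relaxed molecules of the two sides at ωB97X-D/6-311+G(d,p)//B3LYP-D3(BJ)/def2-SVP in the gas phase. With B3LYP-D3(BJ)/def2-SVP as the reference, ωB97X-D/6-311+G(d,p)//B3LYP-D3(BJ)/def2-SVP gives a barrier, counted from the separated molecules, that is 3.6 kcal/mol higher, in electronic energy in the gas phase.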